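Start with the two partners as they stand, every bond still as drawn. One is `C=O`, labelled `[O:3]=[CH2:4]`: a carbon-oxygen double bond between C4 and O3. The other is `CN[C-]=[NH2+]`, labelled `[NH2+]=[C-:6][NH:1][CH3:9]`. Its nitrogen N1 carries three things: the hydrogen H1, the methyl carbon C9, and the carbon C6, which is drawn with a negative formal charge next to a positively charged nitrogen.

The products are `[CH3:9][CH2:4][OH:3]` and `[N:1]#[C:6]N`. Reading the labels across the arrow tells what has to happen. N1 gives up both of its outer groups. The bond C9-N1 breaks, and the bond H1-N1 breaks. The methyl carbon goes to the carbonyl carbon, where C4-C9 forms. The hydrogen goes to the oxygen, where O3-H1 forms. The bond C4-O3 drops to a single bond. What remains of the second partner is N1 and C6 with the amino group attached, drawn in the product with a triple bond between them, while the double bond from C6 to the amino nitrogen drops to a single bond. At the transition state, five of the six named atoms form a ring, and C6 stands outside that ring.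

That leaves three questions. Which of the four bonds gets going on its change ahead of the others? Where on the path does the top of the hill come? How high is it?

Two conventions are needed for the walk along the path: the bond orders are of Wiberg's kind, in the IAO basis, and what follows is electronic energy at B3LYP-D3(BJ)/def2-SVP in the gas phase wherever nothing else is named, with each barrier counted from the complex of the two partners.

The place to begin looking is the reactant end, with an eye on the two bonds at N1 and on the two gaps that have to close. There, 4% into the stretch of the path in which the bonds change, the electronic energy at B3LYP-D3(BJ)/def2-SVP in the gas phase stands at 35.5 kcal/mol above the complex of the two partners; O3-H1 is 1.70 Å long (bond order 0.07), C4-C9 is 2.65 Å long (0.04), H1-N1 is 1.01 Å long (0.83), C9-N1 is 1.72 Å long (0.85).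

Next comes the question of sequence among the changing bonds. For the methyl transfer, along the path C4-C9 lags behind C9-N1. For the hydrogen side, along the path H1-N1 lags behind C9-N1.

Where does the summit lie? In the calculation, the transition state comes at 42% of the stretch of the path in which the bonds change. At that spot the computed path has a barrier of 62.5 kcal/mol in electronic energy above the complex of the two partners at B3LYP-D3(BJ)/def2-SVP in the gas phase. A single-point energy on the same geometry gives a barrier of 73.1 kcal/mol in electronic energy above the complex of the two partners at ωB97M-V/def2-TZVP//B3LYP-D3(BJ)/def2-SVP in the gas phase.

What is left to look at is the product end: the new carbon-carbon bond of the alcohol, the hydrogen on oxygen, and the distance of both groups from N1. Here, 97% into the stretch of the path in which the bonds change, the electronic energy at B3LYP-D3(BJ)/def2-SVP in the gas phase stands at 1.6 kcal/mol below the complex of the two partners; O3-H1 is 0.97 Å long (bond order 0.74), C4-C9 is 1.64 Å long (0.99), H1-N1 is 1.61 Å long (0.14), C9-N1 is 2.50 Å long (0.01).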